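`O=[C:1]1[CH2:8][CH:2]=[C:9](C2CC2)[CH2:4][O:7]1`

C8-C1 and C4-O7 are the two bonds you have to find in this reaction: `O=[C:1]1[CH2:8][CH:2]=[C:9](C2CC2)[CH2:4][O:7]1>>O=[C:1]=[O:7].C1CC1[C:9]([CH:2]=[CH2:8])=[CH2:4]`. As drawn, from left to right, this step is a retro-hetero-Diels-Alder loss of carbon dioxide from a 3,6-dihydro-2-pyranone to a diene. What does the reactant look like? It is `O=[C:1]1[CH2:8][CH:2]=[C:9](C2CC2)[CH2:4][O:7]1`, a ring of six atoms: C1, C8, C2, C9, C4 and O7 in that order. C1 is the carbonyl carbon; it carries its exocyclic oxygen and is bonded to O7 in the ring. C8 and C4 are both methylene carbons, C8 on C1 and C4 on O7. Between them stand C2, with its one hydrogen, and C9, which bears the cyclopropyl group, joined by the ring's double bond. What do you get from the cuts at C8-C1 and C4-O7? You get two molecules. C1 leaves with O7 and the carbonyl oxygen as carbon dioxide, `O=[C:1]=[O:7]`, in which O7-C1 rises to a double bond. The other is `[CH2:8]=[CH:2][C:9](=[CH2:4])C1CC1`, with the chain C8, C2, C9, C4. In it C8-C2 rises to a double bond, C9-C4 rises to a double bond, and C2-C9 drops to a single bond. Does a new bond form between atoms that were apart? No: each of these bonds joins atoms already bonded in the reactant. Barriers are told in electronic energy, at B3LYP-D3(BJ)/def2-SVP; the structures are the gas-phase ones throughout, and a solvent model is laid on them in single-point calculations; barriers are heights above the reactant at its lowest located minimum. This step has a barrier of 41.6 kcal/mol in the gas phase and one of 40.3 kcal/mol in a conductor-like polarizable continuum model of toluene, a shift of -1.3 kcal/mol with the change of medium. Looking at all 493 counted steps of this class, eight of ten shifts lie from -2.2 kcal/mol to -0.4 kcal/mol, around a median of -1.2 kcal/mol; this step belongs to those counted and lies within that span. As for a further step of this class, take 1.2 kcal/mol off the value in the gas phase, and the result estimates that step's barrier in the conductor-like model of toluene, in most cases within 1.0 kcal/mol, the span's greatest distance from the median; the margin takes up the spread of the shift: how near a continuum model comes to a real solvent is another matter; with 1.0 kcal/mol of margin on 1.2 kcal/mol, eight cases of ten share the sign of the shift, while its size runs from -2.2 kcal/mol to -0.4 kcal/mol. This step's barrier by the rule is 41.6 kcal/mol less 1.2 kcal/mol, which is 40.4 kcal/mol, and the calculation in the conductor-like model of toluene has 40.3 kcal/mol; the gap, 0.1 kcal/mol, lies inside the margin; had nothing been taken off, 1.3 kcal/mol would lie between the two.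

How often such an estimate holds was counted on some computed cases of the class; for further cases it may hold less often.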